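`C/[C:8](C1OCCO1)=[S+:9]\[O-:5].FC(F)(F)[CH:7]=[CH2:4]>>C[C@@:8]1(C2OCCO2)[S:9][O:5][CH2:4][C@@H:7]1C(F)(F)F`

`C/[C:8](C1OCCO1)=[S+:9]\[O-:5].O=C[CH:7]=[CH2:4]>>C[C@@:8]1(C2OCCO2)[S:9][O:5][CH2:4][C@@H:7]1C=O`

The two reactions drawn here belong to one class: read from left to right, each is a 1,3-dipolar cycloaddition of a sulfine (a thiocarbonyl oxide) to an alkene.

The single change between the two drawings is the group on C7: a trifluoromethyl group in the trifluoromethyl member, a formyl group in the formyl member. C7 is itself a reacting atom, one that gains a bond, so the changed group sits directly on a bond-forming carbon.

The sulfine is the same molecule in both. C8 carries a methyl group and a dioxolane ring, attached through the ring carbon between its two oxygens, and C8 is double-bonded to S9. S9 carries O5, with a formal positive charge on S9 and a formal negative charge on O5.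

The alkene partner is a substituted propene in the trifluoromethyl member and propenal in the formyl member. In both, C4 is the bare methylene end and C7 is the inner alkene carbon.

Two bonds form in each reaction: C8-C7 and O5-C4. No bond breaks as drawn. C8-S9 drops to a single bond, and C7-C4 drops to a single bond. The formal charges on S9 and O5 are gone in the products.

Each product is a saturated five-membered ring running C8, S9, O5, C4, C7 and back to C8. C8 keeps its methyl group and dioxolane ring, C7 keeps its trifluoromethyl or formyl group, and both carbons are drawn with a defined configuration.

A barrier means, for both members, the height above the separated molecules; both kinds of energy are asked on one set of geometries, optimised at B3LYP-D3(BJ)/def2-SVP, with the harmonic frequencies from there; the level and the medium stay the same throughout: B3LYP-D3(BJ)/def2-SVP, in the gas phase; which barrier is the lower is said only for gaps over 1.0 kcal/mol; a free energy here means 298.15 K and an ideal gas at 1 atm for every molecule; from two separated molecules a barrier in free energy also counts the free motion that is lost when the two move as one at the saddle point, which the electronic energy leaves out.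

For the trifluoromethyl member the barrier in electronic energy is 10.8 kcal/mol, for the formyl member it is 7.9 kcal/mol; the formyl member's is the lower by 2.9 kcal/mol.

In free energy the barrier is 26.4 kcal/mol for the trifluoromethyl member and 23.0 kcal/mol for the formyl member; between the two lies a gap of 3.4 kcal/mol, the formyl member being the lower.

Going from electronic energy to free energy, the barrier of the trifluoromethyl member moves by +15.6 kcal/mol, that of the formyl member by +15.1 kcal/mol; the gap, the formyl member's barrier less the trifluoromethyl member's, goes from -2.9 kcal/mol to -3.4 kcal/mol: a move of 0.5 kcal/mol.

Among 436 counted pairs that 356 reactions of the class form, the same change of the kind of energy moves a barrier by 14.8 kcal/mol in the median and a pair's gap by 0.4 kcal/mol, sizes without sign; eight of ten gaps move by 0.8 kcal/mol or less; where the gap is called in electronic energy, in 297 pairs, the order holds in free energy in 245, turns in none and is too close to call in 52; this pair is one of those counted.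

If a further pair of this class is in question, the gap in free energy is usually found within 0.8 kcal/mol of the gap in electronic energy; the barriers themselves move at least twice as far: 14.8 kcal/mol in the median against 0.4 kcal/mol; the 0.8 kcal/mol comes from the spread of the gaps' moves and holds nothing of the error of the harmonic treatment.

Here the gap moves by 0.5 kcal/mol and so lies within the 0.8 kcal/mol that eight of ten keep; the order of the two holds, with the formyl member the lower in electronic energy as in free energy.

How often such an estimate holds was counted on some computed cases of the class; for further cases it may hold less often.

Oxidised sulfur needs a larger basis than def2-SVP. Outside that comparison, on the same geometries, the more reliable ωB97M-V/def2-TZVP gives electronic barriers of 22.7 kcal/mol for the trifluoromethyl member and 19.7 kcal/mol for the formyl member.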